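Look at what sits on the reacting atoms before anything else. In `C=[CH:9]C` the carbon C9 belongs to a carbon-carbon double bond; it carries a methyl group and the hydrogen H9. In `N[N:6](N)[CH:8]=O` the nitrogen N6 carries two amino groups and the formyl carbon C8, which is double-bonded to oxygen. The products are `C=[C:9](C)[CH:8]=O` and `N[NH:6]N`.

Which bonds have to change? C9-C8 forms and H9-N6 forms. C9-H9 breaks and N6-C8 breaks. The formyl group and the hydrogen swap partners, and the four reacting atoms make a ring of four at the saddle point.

What would you say from the drawings alone? The forecaster reasoned that a four-membered ring of reacting atoms is poorly aligned and should be costly. It thought the vinylic hydrogen would be strongly bound, and it thought the amide-type bond from nitrogen to the formyl carbon would have partial double-bond character. From these points it expected a large barrier. The forecaster argued that this carbon-nitrogen bond should be stretched a good deal at the saddle point, since it thought the conjugation would have to be given up before C8 could accept a new partner. The new carbon-carbon bond was expected to be long and only partly made. It therefore guessed that N6-C8 would be further along than C9-C8.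

The saddle point and the energies are the RGD1 data set's: electronic energies at B3LYP-D3/TZVP in the gas phase, each side as the set optimised it, each molecule on its own. The set assigned the saddle point to this reaction with a trained classifier and reports no path followed from it at a DFT level. Bond orders (Wiberg, IAO basis) and IAO charges are ours, at B3LYP-D3(BJ)/def2-SVP on the set's geometries.

How long are the four bonds? The optimised saddle point has lengths of 1.99 Å for C9-C8 and 1.26 Å for H9-N6 and 1.43 Å for C9-H9 and 1.63 Å for N6-C8 at the transition state. On the new carbon-carbon contact: the forecast of 2.15 Å for C9-C8 was 0.16 Å too long. For the amide-type bond, the forecast of 1.85 Å for N6-C8 was 0.22 Å too long.

How far has each bond come? Take the two heavy-atom bonds as a pair: C9-C8 stands at 42% of its change in bond order, and N6-C8 stands at 40% of its change in bond order. The blind forecast that N6-C8 would be further along than C9-C8 at the transition state does not hold: at the transition state, C9-C8 and N6-C8 are about equally far along. Now the two bonds to hydrogen: C9-H9 stands at 64% of its change in bond order at the transition state, and H9-N6 stands at 50% of its change in bond order. Set the carbon-hydrogen bond beside the heavy-atom pair and you find that C9-H9 is further along than C9-C8 at the transition state, and at the transition state, C9-H9 is further along than N6-C8. Across the whole ring, the four forming and breaking bonds have made 49% of their change in bond order on average at the transition state, and the transition state is central.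

How high is the climb? The calculation gives a barrier of 62.4 kcal/mol above the separate reactants. As to that number, the blind forecast of 66.0 kcal/mol for the barrier was 3.6 kcal/mol too high. How do the two sides compare? Between them stands a reaction energy of 5.9 kcal/mol. For the way back you have a reverse barrier above the separate products that comes to 56.5 kcal/mol. A second calculation, at the more reliable ωB97M-V/def2-TZVP//B3LYP-D3(BJ)/def2-SVP and with each molecule at its lowest located minimum, gives this step a forward barrier of 69.4 kcal/mol and a reaction energy of +12.3 kcal/mol.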